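`C[C:4](=[CH2:5])[CH-:7][N+:8]#[C:3]c1ccc(C(F)(F)F)cc1`

The bond that has to be made is C3-C5, and no pair of bonded atoms has to part, in `C[C:4](=[CH2:5])[CH-:7][N+:8]#[C:3]c1ccc(C(F)(F)F)cc1>>C[C:4]1=[CH:7][N:8]=[C:3](c2ccc(C(F)(F)F)cc2)[CH2:5]1`. As drawn, from left to right, this step is a 1,5-electrocyclisation of a C-vinyl nitrile ylide.

On the left stands an open chain of five heavy atoms, C5, C4, C7, N8 and C3, and the molecule as a whole is neutral, with a formal negative charge on C7 and a formal positive charge on N8. N8 is tied to C3 by a triple bond, and C4 is tied to C5 by a double bond; these two multiple bonds make up the nitrile ylide and its vinyl part. C5, one end of the chain, is a methylene end. C4 bears a methyl group and C7 a single hydrogen. C3, the other end of the chain, bears a phenyl ring with a trifluoromethyl group in the para position.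

On the right stands a cyclic imine, a five-membered ring of four carbons and one nitrogen, with no formal charges anywhere. C3-C5 forms and closes this ring by joining the two ends of the chain. C4-C5 drops to a single bond. C7-C4 rises to a double bond. C3-N8 passes from a triple bond to the double bond of the imine. C3 now has C5 as a bonded partner, and the aryl group stands on a ring carbon.

For both reaction energies the reactant side's energy is taken off the product side's: a difference between the reactant and the product, each at its lowest located minimum; the geometries, the harmonic frequencies and the energies all come from one level, B3LYP-D3(BJ)/def2-SVP in the gas phase; in this class one molecule becomes another; free energies are for ideal gases at 298.15 K, each species at 1 atm. The electronic reaction energy of this step, -43.4 kcal/mol, becomes -39.4 kcal/mol in free energy: the correction amounts to +4.0 kcal/mol. Zero-point energy and thermal enthalpy give +1.1 kcal/mol of the correction, the entropy term +2.9 kcal/mol. Taking every class together, over 14,077 computed steps in which one molecule becomes another, none larger than 26 non-hydrogen atoms, the corrections have their median at 0.0 kcal/mol; -1.7 kcal/mol to +2.8 kcal/mol holds four in five; for any such step of a class not counted here the electronic reaction energy stands as the estimate; margin 2.8 kcal/mol. Among 99 counted steps of this class the median correction is +3.4 kcal/mol; +2.6 kcal/mol to +4.0 kcal/mol holds four in five; the step told here stands at the upper end of that range. On a further step of the class the estimate of the reaction energy in free energy is its electronic reaction energy plus 3.4 kcal/mol, give or take 0.8 kcal/mol, as far as that range reaches from the median; the margins told here describe the correction's spread, not the reaction energy's accuracy. Here the rule by the count of molecules leaves -43.4 kcal/mol as it stands, and the calculation gives -39.4 kcal/mol: a gap of 4.0 kcal/mol, outside that rule's margin of 2.8 kcal/mol. With the class's median instead, -43.4 kcal/mol plus 3.4 kcal/mol makes -40.0 kcal/mol, 0.6 kcal/mol away from the computed -39.4 kcal/mol, inside the class's margin of 0.8 kcal/mol; on this step the class's rule is the closer of the two. B3LYP-D3(BJ)/def2-SVP puts this step's electronic reaction energy too high: on the same geometries ωB97M-V/def2-TZVP gives -50.8 kcal/mol.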